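Which bonds have to change in `C1CCC(C[CH:1]=[O+:3][BH3-:8])C1>>C1CCC(C[CH2:1][O:3][BH2:8])C1`, and how high is the barrier of this step?

Start with the bonds to be made and broken: H8-C1 forms and B8-H8 breaks, with H8 going from B8 to C1. As drawn, from left to right, this step is a hydride shift from boron to carbon in the Lewis adduct of a borane and a carbonyl compound.

Now take the reactant atom by atom. Its carbonyl part is an aldehyde: C1 carries one hydrogen, a methylene group and a double bond to O3. That methylene group links C1 to a saturated carbon ring. The ring has five carbons, none of them labelled, and it is drawn alike on both sides of the arrow.

O3 has two neighbours, C1 and B8, and bears a formal positive charge. B8 has four neighbours, O3, H8 and two further hydrogens, and bears a formal negative charge. These two charges stand on adjacent atoms and cancel, so the reactant as a whole is neutral. C1 and B8 are both bonded to O3, so H8 passes between two atoms that share a neighbour. The two other hydrogens on B8 stay where they are.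

In the product, H8 is the new hydrogen on C1, which now bears two hydrogens, and C1-O3 drops to a single bond. B8 now has three neighbours, O3 and its two hydrogens, and the formal charges on O3 and B8 are gone. The link between B8 and O3 is drawn as a single line on both sides of the arrow.

Electronic energies in the gas phase, barriers from the reactant at its lowest located minimum; both levels on geometries from B3LYP-D3(BJ)/def2-SVP. 15.9 kcal/mol at B3LYP-D3(BJ)/def2-SVP, 14.3 kcal/mol at ωB97M-V/def2-TZVP: this step's barrier moves by -1.6 kcal/mol between the two. In its class, 151 steps computed alike, the same change comes to -1.7 kcal/mol in the median and to between -2.6 kcal/mol and -0.8 kcal/mol in eight of ten: this step lies inside that span. For a next step of this class computed alike: add the class's median to the barrier at B3LYP-D3(BJ)/def2-SVP and allow for 0.9 kcal/mol: in eight of ten or more of these steps the sum lay that near the barrier at ωB97M-V/def2-TZVP. For this step the sum is 14.2 kcal/mol and the barrier at ωB97M-V/def2-TZVP 14.3 kcal/mol: 0.1 kcal/mol apart, within the allowance; with nothing added the two barriers lie 1.6 kcal/mol apart; this step is itself among the 151 steps counted.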